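Read the structures first: `CO/[CH:4]=[CH:5]/[CH:9]=[CH2:1].FC(F)[CH:2]=[O:3]>>CO[C@@H:4]1[CH:5]=[CH:9][CH2:1][O:3][C@@H:2]1C(F)F`. The diene `[CH2:1]=[CH:9]/[CH:5]=[CH:4]/OC` has its methoxy group on C4, and C1 is its bare methylene end. The aldehyde `[O:3]=[CH:2]C(F)F` has a difluoromethyl group on the carbonyl carbon C2. The second member keeps that diene and uses the aldehyde `CC(=O)OC[CH:2]=[O:3]`, with an acetoxymethyl group on C2. That group is the one change. It sits directly on C2, an atom that gains a bond. In each member the carbon attached to C2 carries the heteroatoms: two fluorines in one group, the oxygen of an ester in the other.

As drawn, C4-C2 forms and C1-O3 forms, closing a ring of six atoms. C2-O3 drops to a single bond. C4-C5 and C9-C1 drop to single bonds, and C5-C9 rises to a double bond.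

The forecaster mistakenly reasoned that the methoxy group would make C4 the nucleophilic end of the diene, when in fact that group makes the far end, C1, the nucleophilic one. It expected the barrier to hang on how good an acceptor C2 would be. The forecaster argued that the two fluorines would drain electron density from the carbonyl and make C2 a markedly better acceptor. It judged that one ester oxygen would be a much weaker pull. It also expected the larger, more flexible acetoxymethyl group to gain less activation. The forecaster concluded that the difluoromethyl member would have the lower barrier. It also guessed a size for the gap.

Unless something else is named, barriers are counted from the separated molecules and given in electronic energy, in the gas phase, at ωB97M-V/def2-TZVP//B3LYP-D3(BJ)/def2-SVP. On direction: the blind forecast that the difluoromethyl member would have the lower barrier holds: the barrier in electronic energy above the separated molecules at ωB97M-V/def2-TZVP//B3LYP-D3(BJ)/def2-SVP in the gas phase for the acetoxymethyl member, 25.8 kcal/mol, is higher than that for the difluoromethyl member, 24.3 kcal/mol. The blind forecast of 3.0 kcal/mol for the gap by which the difluoromethyl member would lie below the other, both barriers taken in electronic energy above the separated molecules at ωB97M-V/def2-TZVP//B3LYP-D3(BJ)/def2-SVP in the gas phase, came out 1.5 kcal/mol too large, which counts as a hit.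

Swapping the difluoromethyl group for the acetoxymethyl group on C2, the barrier in electronic energy above the separated molecules at ωB97M-V/def2-TZVP//B3LYP-D3(BJ)/def2-SVP in the gas phase of the acetoxymethyl member lies 1.5 kcal/mol above that of the difluoromethyl member.

Now the transition states. Both are endo, with six reacting atoms in the ring. C2 carries the changed group. The bond to ask about next is C4-C2, then C1-O3, at the other end of the forming ring. The bond orders are of Wiberg's kind, in the IAO basis, at B3LYP-D3(BJ)/def2-SVP. Side by side, the two members are about the same in the C4-C2 distance, the C1-O3 distance, the share of its change in bond order that C4-C2 has made and the share of its change in bond order that C1-O3 has made, all at the transition state. Along the path, the transition state is central in both members.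

Now where the step ends: the reaction energy in electronic energy between the separate, relaxed molecules of the two sides at ωB97M-V/def2-TZVP//B3LYP-D3(BJ)/def2-SVP in the gas phase for the difluoromethyl member, -27.8 kcal/mol, is lower than that for the acetoxymethyl member, -22.8 kcal/mol.

How far does the barrier gap hang on the level? The barrier in electronic energy above the separated molecules at B3LYP-D3(BJ)/def2-SVP in the gas phase for the acetoxymethyl member, 19.2 kcal/mol, is higher than that for the difluoromethyl member, 16.7 kcal/mol.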